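`[CH2:8]=[S+:1][O-:6].C=CC(=O)[CH:9]=[CH2:3]`

The ring of atoms in which the bonds change consists of C8, S1, O6, C9 and C3, and the reaction as drawn is `[CH2:8]=[S+:1][O-:6].C=CC(=O)[CH:9]=[CH2:3]>>C=CC(=O)[C@H:9]1[O:6][S:1][CH2:8][CH2:3]1`. As drawn, from left to right, this step is a 1,3-dipolar cycloaddition of a sulfine (a thiocarbonyl oxide) to an alkene. The sulfine `[CH2:8]=[S+:1][O-:6]` has a methylene end, C8, doubly bonded to S1, and it carries a formal positive charge on S1 and a formal negative charge on O6. The second reactant, divinyl ketone `C=CC(=O)[CH:9]=[CH2:3]`, reacts at its C3-C9 double bond. C3 is a methylene end, and C9 bears the carbonyl group, whose carbon also carries a second vinyl group. The product side holds one molecule, `C=CC(=O)[C@H:9]1[O:6][S:1][CH2:8][CH2:3]1`, with a five-membered ring of one oxygen, one sulfur and three carbons. Two bonds form: C8-C3 joins the two methylene ends, and O6-C9 joins the sulfine oxygen to the carbon bearing the carbonyl group. C8-S1 drops to a single bond, and C3-C9 drops to a single bond. The formal charges on S1 and O6 are gone in the product. C9 is a stereocentre as drawn, with one configuration. For both reaction energies the reactant side's energy is taken off the product side's: a difference between the separate, relaxed molecules of the two sides; geometries, harmonic frequencies and energies are all computed at B3LYP-D3(BJ)/def2-SVP in the gas phase; the class is one in which two molecules become one; each species counts as an ideal gas at 1 atm, 298.15 K. A correction of +17.4 kcal/mol leads from this step's reaction energy of -46.8 kcal/mol in electronic energy to -29.4 kcal/mol in free energy. By itself the entropy term is +13.5 kcal/mol: of two molecules' translation and rotation only one molecule's is left in the product; the remaining +3.9 kcal/mol of the correction comes from zero-point energy and thermal enthalpy. Taking every class together, over 22,021 computed steps in which two molecules become one, none larger than 28 non-hydrogen atoms, the middle one of the corrections is +18.1 kcal/mol; four in five stay between +16.1 kcal/mol and +19.7 kcal/mol; for a step whose class is not counted, that gives: electronic reaction energy plus 18.1 kcal/mol, margin 2.0 kcal/mol. The margin is too narrow for some kinds of joining, though, whose correction is only about 15 kcal/mol. Among 512 counted steps of this class the median correction is +18.6 kcal/mol; +17.7 kcal/mol to +19.7 kcal/mol holds four in five; this step's own correction lies under that range. The class's rule gives a further step's reaction energy in free energy as its electronic reaction energy plus 18.6 kcal/mol, give or take 1.1 kcal/mol (how far that range reaches from its median); neither margin says how accurate a reaction energy is at this level: each measures the spread of the correction. On this step, by the count of molecules alone, -46.8 kcal/mol plus 18.1 kcal/mol gives -28.7 kcal/mol, 0.7 kcal/mol from the computed -29.4 kcal/mol: inside the count's margin of 2.0 kcal/mol. The class's rule yields -46.8 kcal/mol plus 18.6 kcal/mol, that is -28.2 kcal/mol, and leaves 1.2 kcal/mol to the computed -29.4 kcal/mol: outside the class's margin of 1.1 kcal/mol; the nearer estimate is the coarser one. The def2-SVP basis is too small for the bonds of oxidised sulfur. With the geometries unchanged, a better level, ωB97M-V/def2-TZVP, gives this step an electronic reaction energy of -37.1 kcal/mol.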